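`Clc1ccc([N:9]=[N+:3]=[N-:2])cc1.C[C:7](C=O)=[CH2:6]`

N9 carries a chlorophenyl ring, C7 carries a methyl group and an aldehyde group, and C6 is a bare methylene end: `Clc1ccc([N:9]=[N+:3]=[N-:2])cc1.C[C:7](C=O)=[CH2:6]>>C[C@:7]1(C=O)[N:2]=[N:3][N:9](c2ccc(Cl)cc2)[CH2:6]1`.

The step drawn here, read from left to right, is a 1,3-dipolar cycloaddition of an azide to an alkene.

Read from the drawing, N9-C6 and N2-C7 are the two new bonds, C6-C7 drops to a single bond, N9-N3 drops to a single bond, and a ring of five atoms closes. What has to be known next is how hard this step is, and what the structures alone allow one to say about it. The forecaster reasoned that the aldehyde group would make the alkene electron-poor. It expected a barrier near the range for azide additions to activated alkenes, and it thought the methyl group on C7 would nudge that barrier upward. It judged that the reaction would be clearly downhill, since two strong sigma bonds would replace two weaker pi bonds.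

A claim like that needs a number, and a number needs a stated convention. Unless something else is named, an energy here is an electronic energy at ωB97M-V/def2-TZVP on geometries from B3LYP-D3(BJ)/def2-SVP in the gas phase and a barrier is counted from the separated molecules. How high is the saddle point on that footing? The calculation gives a 19.9 kcal/mol barrier in electronic energy above the separated molecules at ωB97M-V/def2-TZVP//B3LYP-D3(BJ)/def2-SVP in the gas phase. The blind forecast of 19.0 kcal/mol for the barrier in electronic energy above the separated molecules at ωB97M-V/def2-TZVP//B3LYP-D3(BJ)/def2-SVP in the gas phase proved 0.9 kcal/mol too low, which counts as a hit.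

But which kind of energy is meant? With zero-point energy the step has a 20.7 kcal/mol barrier in electronic energy with zero-point energy above the separated molecules at ωB97M-V/def2-TZVP//B3LYP-D3(BJ)/def2-SVP in the gas phase. Enthalpy brings a 20.3 kcal/mol barrier in enthalpy above the separated molecules at ωB97M-V/def2-TZVP//B3LYP-D3(BJ)/def2-SVP in the gas phase. Free energy is a separate question, and here the saddle point stands at a 33.0 kcal/mol barrier in free energy (harmonic, 1 atm) above the separated molecules at ωB97M-V/def2-TZVP//B3LYP-D3(BJ)/def2-SVP in the gas phase. Going from electronic energy to free energy (harmonic, 1 atm) at B3LYP-D3(BJ)/def2-SVP in the gas phase raises the barrier, counted from the separated molecules, by 13.1 kcal/mol. How much hangs on the low modes? Their treatment after Grimme yields a 34.2 kcal/mol barrier in free energy (low modes after Grimme, 1 atm) above the separated molecules at ωB97M-V/def2-TZVP//B3LYP-D3(BJ)/def2-SVP in the gas phase. And what about the reference? For a dissolved species, the standard state of a free energy is the fixed reference concentration at which each species is counted, a molar scale in place of a fixed pressure. The harmonic treatment then gives a 31.1 kcal/mol barrier in free energy (harmonic, 1 M) above the separated molecules at ωB97M-V/def2-TZVP//B3LYP-D3(BJ)/def2-SVP in the gas phase. The treatment after Grimme gives a 32.3 kcal/mol barrier in free energy (low modes after Grimme, 1 M) above the separated molecules at ωB97M-V/def2-TZVP//B3LYP-D3(BJ)/def2-SVP in the gas phase.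

Are these figures tied to one method? The structures can stay while the energies are redone. Keeping the structures of the saddle point and of the minima on both sides as B3LYP-D3(BJ)/def2-SVP gave them, the barrier in electronic energy above the separated molecules in the gas phase is 13.6 kcal/mol at B3LYP-D3(BJ)/def2-SVP, 19.7 kcal/mol at B3LYP/6-31G(d), 17.7 kcal/mol at B3LYP-D3(BJ)/def2-TZVP, 21.9 kcal/mol at ωB97X-D/def2-TZVP and 19.9 kcal/mol at ωB97M-V/def2-TZVP. Taking the geometry's own level as the reference, going from B3LYP-D3(BJ)/def2-SVP to B3LYP/6-31G(d)//B3LYP-D3(BJ)/def2-SVP, in electronic energy in the gas phase, raises the barrier, counted from the separated molecules, by 6.1 kcal/mol. In the next comparison, going from B3LYP-D3(BJ)/def2-SVP to B3LYP-D3(BJ)/def2-TZVP//B3LYP-D3(BJ)/def2-SVP, in electronic energy in the gas phase, raises the barrier, counted from the separated molecules, by 4.1 kcal/mol. Last, going from B3LYP-D3(BJ)/def2-SVP to ωB97X-D/def2-TZVP//B3LYP-D3(BJ)/def2-SVP, in electronic energy in the gas phase, raises the barrier, counted from the separated molecules, by 8.3 kcal/mol.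

Does a surrounding medium move the saddle point? For one solvent, going from the gas phase to a conductor-like polarizable continuum model of acetonitrile at B3LYP-D3(BJ)/def2-SVP, in electronic energy, moves the barrier, counted from the separated molecules, by 0.7 kcal/mol: the two values count as about the same, and going from the gas phase to the SMD (solvation model based on density) continuum model of acetonitrile at B3LYP-D3(BJ)/def2-SVP, in electronic energy, moves the barrier, counted from the separated molecules, by 0.8 kcal/mol: the two values count as about the same. For the other solvent, going from the gas phase to a conductor-like polarizable continuum model of toluene at B3LYP-D3(BJ)/def2-SVP, in electronic energy, moves the barrier, counted from the separated molecules, by 0.4 kcal/mol: the two values count as about the same, and going from the gas phase to the SMD (solvation model based on density) continuum model of toluene at B3LYP-D3(BJ)/def2-SVP, in electronic energy, moves the barrier, counted from the separated molecules, by 1.0 kcal/mol: the two values count as about the same.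

Where does the step lead? The path has a -19.7 kcal/mol reaction energy in electronic energy between the minima at the two ends of the path at B3LYP-D3(BJ)/def2-SVP in the gas phase. The path also has a -25.1 kcal/mol reaction energy in electronic energy between the minima at the two ends of the path at ωB97M-V/def2-TZVP//B3LYP-D3(BJ)/def2-SVP in the gas phase. The two sides have a -27.4 kcal/mol reaction energy in electronic energy between the separate, relaxed molecules of the two sides at ωB97M-V/def2-TZVP//B3LYP-D3(BJ)/def2-SVP in the gas phase. The blind forecast of -27.0 kcal/mol for the reaction energy in electronic energy between the separate, relaxed molecules of the two sides at ωB97M-V/def2-TZVP//B3LYP-D3(BJ)/def2-SVP in the gas phase proved 0.4 kcal/mol too high, which counts as a hit.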